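Read from the drawing, the methyl member is the reaction `C/[N+:8]([CH2-:7])=[CH:3]/C.c1ccc([C:5]#[CH:9])nc1>>C[N:8]1[CH2:7][CH:9]=[C:5](c2ccccn2)[C@H:3]1C`. Two bonds form, C3-C5 and C7-C9, and five atoms close into the ring of the product: N8, C7, C9, C5 and C3. The ylide carries a methylene end at C7, a methyl group on N8, and one hydrogen and the varied group on C3. On the alkyne, the pyridyl ring stands on C5 and a hydrogen on C9. The bond C5-C9 is drawn triple on the left and double on the right, and C3-N8 goes from double to single. The acetyl member uses the same alkyne with the ylide `[CH2-:7]/[N+:8](C)=[CH:3]\[C:4](C)=O`. The one change stands on C3, an atom that gains a bond: methyl there gives way to acetyl, whose carbonyl carbon is C4.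

The forecaster reasoned that the acetyl group would pull electron density out of the ylide and lower its filled orbital. It reasoned that the governing interaction would be that filled orbital donating into the empty orbital of the alkyne, so the acetyl group should weaken it. The forecaster also expected that bonding at C3 would partly break the conjugation with the carbonyl. The methyl group was thought to keep the ylide electron-rich and to leave C3 free to pyramidalize. The forecaster expected the methyl member to have the lower barrier, and it guessed a definite gap to the acetyl member.

Unless something else is named, an energy here is an electronic energy at ωB97M-V/def2-TZVP on geometries from B3LYP-D3(BJ)/def2-SVP in the gas phase and a barrier is counted from the separated molecules. On the direction of the effect, the blind forecast that the methyl member would have the lower barrier holds: the barrier in electronic energy above the separated molecules at ωB97M-V/def2-TZVP//B3LYP-D3(BJ)/def2-SVP in the gas phase for the methyl member, -1.5 kcal/mol, is lower than that for the acetyl member, 2.3 kcal/mol. The blind forecast of 3.0 kcal/mol for the gap by which the methyl member would lie below the other, both barriers taken in electronic energy above the separated molecules at ωB97M-V/def2-TZVP//B3LYP-D3(BJ)/def2-SVP in the gas phase, came out 0.8 kcal/mol too small, which counts as a hit. For the change of the group on C3 as such, the barrier in electronic energy above the separated molecules at ωB97M-V/def2-TZVP//B3LYP-D3(BJ)/def2-SVP in the gas phase of the methyl member lies 3.8 kcal/mol below that of the acetyl member.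

What do the two transition states look like? In the methyl member the reacting atoms form a ring of five atoms. The transition state of the acetyl member is s-cis: the non-reacting carbonyl group on C3 has its oxygen on the same side of its bond to C3 as the double bond C3-N8.

How far has each forming bond come? The bond orders are of Wiberg's kind, in the IAO basis, at B3LYP-D3(BJ)/def2-SVP. The bond at the changed carbon is C3-C5, and the first comparison starts there. The two members are about the same in the mean share of their change in bond order that the two forming bonds have made, the share of its change in bond order that C3-C5 has made and the synchronicity, all at the transition state. The other forming bond, C7-C9, lies at the opposite end of the ylide from the varied group. The share of its change in bond order that C7-C9 has made at the transition state of the methyl member, 24%, is smaller than that at the transition state of the acetyl member, 30%. Within the acetyl member, at the transition state of the acetyl member, C7-C9 is further along than C3-C5. For the position of the saddle point on the path, the transition state is early in both members.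

The path ends at the rings `C[C@@H]1C(c2ccccn2)=CCN1C` and `CC(=O)[C@@H]1C(c2ccccn2)=CCN1C`, and the reaction energy in electronic energy between the separate, relaxed molecules of the two sides at ωB97M-V/def2-TZVP//B3LYP-D3(BJ)/def2-SVP in the gas phase for the methyl member, -88.3 kcal/mol, is lower than that for the acetyl member, -75.2 kcal/mol. One further pair of barriers remains for the reader to set beside the first. The barrier in electronic energy above the separated molecules at B3LYP-D3(BJ)/def2-SVP in the gas phase for the methyl member, -7.0 kcal/mol, is lower than that for the acetyl member, -2.9 kcal/mol.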